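Before any number is quoted for this step, it is worth asking what the drawing alone tells. The reactant is `C[N:9]([CH2:6][CH:2]=[CH2:1])[C:4](OC(F)(F)F)=[CH2:7]`. N9 carries a methyl group, the allyl chain that starts at C6, and the carbon C4. C4 bears a trifluoromethoxy group and is drawn with a double bond to the methylene end C7. At the other end of the allyl chain stands the methylene C1, joined to C2 by a double bond.

The product is `C/[N:9]=[C:4](/OC(F)(F)F)[CH2:7][CH2:1][CH:2]=[CH2:6]`. Reading one drawing against the other, C7-C1 forms and N9-C6 breaks. C4-N9 rises to a double bond, and so does C6-C2. C7-C4 drops to a single bond, and so does C2-C1. The reacting atoms form a ring of six atoms at the transition state, and its shape is a boat.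

How high is the saddle point? And does the answer depend on the kind of energy in which it is asked? A number means nothing until its convention is fixed: barriers are counted from the reactant at its lowest located minimum; unless something else is named they are given in electronic energy, in the gas phase, at ωB97M-V/def2-TZVP//B3LYP-D3(BJ)/def2-SVP.

On that footing the computed climb is a 40.5 kcal/mol barrier in electronic energy above the reactant at its lowest located minimum at ωB97M-V/def2-TZVP//B3LYP-D3(BJ)/def2-SVP in the gas phase.

What does the vibrational ground level do to it? Here going from electronic energy to electronic energy with zero-point energy at B3LYP-D3(BJ)/def2-SVP in the gas phase lowers the barrier, counted from the reactant at its lowest located minimum, by 1.6 kcal/mol. The result is a 39.0 kcal/mol barrier in electronic energy with zero-point energy above the reactant at its lowest located minimum at ωB97M-V/def2-TZVP//B3LYP-D3(BJ)/def2-SVP in the gas phase.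

What comes once thermal terms are counted as well? For this system going from electronic energy to enthalpy at B3LYP-D3(BJ)/def2-SVP in the gas phase lowers the barrier, counted from the reactant at its lowest located minimum, by 2.0 kcal/mol. The optimised structures then yield a 38.5 kcal/mol barrier in enthalpy above the reactant at its lowest located minimum at ωB97M-V/def2-TZVP//B3LYP-D3(BJ)/def2-SVP in the gas phase. The enthalpy of activation is the difference in heat content between the transition state and the reactant, thermal contributions included.

What of the free energy? With every mode treated as harmonic, going from electronic energy to free energy (harmonic, 1 atm) at B3LYP-D3(BJ)/def2-SVP in the gas phase moves the barrier, counted from the reactant at its lowest located minimum, by 0.1 kcal/mol, which counts as about the same. The saddle point then stands at a 40.5 kcal/mol barrier in free energy (harmonic, 1 atm) above the reactant at its lowest located minimum at ωB97M-V/def2-TZVP//B3LYP-D3(BJ)/def2-SVP in the gas phase.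

Does the standard state matter for a step with one reactant molecule and one product molecule? The calculation finds a 40.5 kcal/mol barrier in free energy (harmonic, 1 M) above the reactant at its lowest located minimum at ωB97M-V/def2-TZVP//B3LYP-D3(BJ)/def2-SVP in the gas phase.

One question remains: how are the low modes of this open chain handled? With the other treatment, going from electronic energy to free energy (low modes after Grimme, 1 atm) at B3LYP-D3(BJ)/def2-SVP in the gas phase moves the barrier, counted from the reactant at its lowest located minimum, by 0.8 kcal/mol, which counts as about the same. In that treatment the step has a 39.8 kcal/mol barrier in free energy (low modes after Grimme, 1 atm) above the reactant at its lowest located minimum at ωB97M-V/def2-TZVP//B3LYP-D3(BJ)/def2-SVP in the gas phase.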